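`C/[N+:2]([CH2-:9])=[CH:7]/C.C[C:4]#[C:6]CO`

C7-C6 and C9-C4 are the two bonds to be made in `C/[N+:2]([CH2-:9])=[CH:7]/C.C[C:4]#[C:6]CO>>C[N:2]1[CH2:9][C:4](C)=[C:6](CO)[C@@H:7]1C`, and the drawing has no bond that breaks.

As drawn, from left to right, this step is a 1,3-dipolar cycloaddition of an azomethine ylide to an alkyne.

What is the left-hand molecule? It is the azomethine ylide, with three atoms in its reacting chain. N2 carries a methyl group and the formal positive charge, and it is bonded to both C9 and C7. C9 is a methylene end with the formal negative charge. C7 carries one hydrogen and a methyl group and is double-bonded to N2.

What is its partner? It is the alkyne, a chain of four carbons with a hydroxyl group at one end. C4 carries a methyl group, C6 carries a hydroxymethyl group, and a triple bond joins C6 to C4.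

What stands on the product side? One neutral molecule stands there, with a ring of five atoms: N2, C9, C4, C6 and C7. The C7-N2 bond drops to a single bond. C6-C4 is a double bond in the ring.

What do the ends of the former chain look like now? C9 is a methylene group joined to N2 and C4, and N2 and C9 carry no formal charge. C7 is a stereocentre, drawn with one configuration and joined to N2 and C6.

The comparison is of electronic energies in the gas phase; reaction energies are differences between the separate, relaxed molecules of the two sides; the geometries come from B3LYP-D3(BJ)/def2-SVP and stay the same at both levels.

The reaction energy of this step is -83.6 kcal/mol at B3LYP-D3(BJ)/def2-SVP, -85.1 kcal/mol at ωB97M-V/def2-TZVP, a shift of -1.5 kcal/mol.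

In this class, with 482 steps counted, the same change of level shifts the reaction energy by -3.8 kcal/mol in the median, by -5.5 kcal/mol to -1.4 kcal/mol in eight of ten; this step, one of those counted, lies inside that span.

With a further step of this class in hand, the reaction energy at ωB97M-V/def2-TZVP is estimated as the one at B3LYP-D3(BJ)/def2-SVP less 3.8 kcal/mol, allowing 2.4 kcal/mol, that span's farthest reach from its median; such a margin covers the move from one level to the other and says nothing of the error left at the second.

This step by the rule: -83.6 kcal/mol less 3.8 kcal/mol comes to -87.4 kcal/mol; at ωB97M-V/def2-TZVP the calculation gives -85.1 kcal/mol; 2.3 kcal/mol apart, inside the margin.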